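Student: My paper quotes one barrier for this cycloaddition; how does that number differ from one level of theory to another?

Let us begin with the two molecules as drawn. In `CC[C:3]#[N+:8][O-:7]` the carbon C3 carries an ethyl group and is triply bonded to N8, which bears a formal positive charge; O7, with a formal negative charge, sits at the end of the chain. In `COC(=O)[C:5](CO)=[CH2:2]` the double bond C5-C2 joins a methylene end, C2, to a carbon, C5, that holds two groups: a methyl ester and a hydroxymethyl group. The product is `CC[C:3]1=[N:8][O:7][CH2:2][C@:5]1(CO)C(=O)OC`. Reading one side against the other, C3-C5 forms and O7-C2 forms. C3-N8 drops to a double bond, and C5-C2 drops to a single bond. So the carbon with the ethyl group ends up next to the carbon with the ester and the hydroxymethyl group, and the oxygen is joined to the methylene end. At the saddle point the reacting atoms form a ring of five atoms, and the ester carbonyl group is s-trans to the reacting double bond C5-C2.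

The saddle point and the minima on both sides were optimised at B3LYP-D3(BJ)/def2-SVP in the gas phase. Every other level is a single point on those same structures. That leaves two things open. What does each change of level do to the barrier? And how high is the barrier at each of them?

Before any energy, the convention: what follows is electronic energy at B3LYP-D3(BJ)/def2-SVP in the gas phase wherever nothing else is named, with each barrier counted from the separated molecules.

Take the shifts one level at a time. To start with the level that shares its name with the geometry's own, going from B3LYP-D3(BJ)/def2-SVP to B3LYP/6-31G(d)//B3LYP-D3(BJ)/def2-SVP, in electronic energy in the gas phase, raises the barrier, counted from the separated molecules, by 8.3 kcal/mol. For the next one, going from B3LYP-D3(BJ)/def2-SVP to M06-2X/6-311+G(d,p)//B3LYP-D3(BJ)/def2-SVP, in electronic energy in the gas phase, raises the barrier, counted from the separated molecules, by 6.6 kcal/mol. For the remaining one, going from B3LYP-D3(BJ)/def2-SVP to ωB97X-D/def2-TZVP//B3LYP-D3(BJ)/def2-SVP, in electronic energy in the gas phase, raises the barrier, counted from the separated molecules, by 9.1 kcal/mol.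

Now the barriers themselves, beginning with the geometry's own level, where the step has a barrier in electronic energy above the separated molecules at B3LYP-D3(BJ)/def2-SVP in the gas phase that comes to 3.0 kcal/mol. The single point that comes next in our order yields a barrier in electronic energy above the separated molecules at B3LYP/6-31G(d)//B3LYP-D3(BJ)/def2-SVP in the gas phase that comes to 11.3 kcal/mol. Then comes a barrier in electronic energy above the separated molecules at M06-2X/6-311+G(d,p)//B3LYP-D3(BJ)/def2-SVP in the gas phase that comes to 9.6 kcal/mol. The list of barriers closes with a barrier in electronic energy above the separated molecules at ωB97X-D/def2-TZVP//B3LYP-D3(BJ)/def2-SVP in the gas phase that comes to 12.1 kcal/mol.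

The reaction energies deserve the same walk. For the optimised structures themselves the calculation finds a -42.6 kcal/mol reaction energy in electronic energy between the separate, relaxed molecules of the two sides at B3LYP-D3(BJ)/def2-SVP in the gas phase. The second entry is a -36.2 kcal/mol reaction energy in electronic energy between the separate, relaxed molecules of the two sides at B3LYP/6-31G(d)//B3LYP-D3(BJ)/def2-SVP in the gas phase. The third is a -45.8 kcal/mol reaction energy in electronic energy between the separate, relaxed molecules of the two sides at M06-2X/6-311+G(d,p)//B3LYP-D3(BJ)/def2-SVP in the gas phase. The fourth is a -42.2 kcal/mol reaction energy in electronic energy between the separate, relaxed molecules of the two sides at ωB97X-D/def2-TZVP//B3LYP-D3(BJ)/def2-SVP in the gas phase.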